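Bonds to make and break in `C/[N:6]=[CH:5]/[CH:9]=[CH:3]\[O:1][C:4](=O)c1ccc(Cl)cc1>>C[N:6](/[CH:5]=[CH:9]\[CH:3]=[O:1])[C:4](=O)c1ccc(Cl)cc1`: N6-C4 forms and O1-C4 breaks. The step drawn here, read from left to right, is a 1,5-shift of an acyl group from oxygen to nitrogen.

Notes on the reactant, for later: it is one open chain, N6, C5, C9, C3, O1 in that order, with the acyl carbon C4 attached at the O1 end. N6 carries a methyl group and is doubly bonded to C5, so that end of the chain is an imine, drawn with the methyl group and C9 trans across the double bond. C5, C9 and C3 each carry one hydrogen and nothing else beyond their chain neighbours. The double bond between C9 and C3 is drawn cis, with C5 and O1 on the same side of it. O1 is the single-bonded oxygen of an ester. C4 keeps its carbonyl oxygen and its aryl ring on both sides of the arrow; that ring has six carbons, with chlorine para to C4. Neither reactant nor product has a formal charge.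

Beyond the two bonds at C4, four bonds in the chain change order. N6-C5 drops to a single bond, C5-C9 rises to a double bond, C9-C3 drops to a single bond, and C3-O1 rises to a double bond.

In the product, N6 is an amide nitrogen bearing methyl, C5 and C4. O1 is the carbonyl oxygen of an aldehyde at C3, and the new double bond between C5 and C9 is drawn cis, with N6 and C3 on the same side.

Counted from the reactant at its lowest located minimum: electronic energies, gas phase, geometries from B3LYP-D3(BJ)/def2-SVP throughout. The barrier of this step: 15.6 kcal/mol at M06-2X/def2-TZVP; 14.3 kcal/mol at ωB97M-V/def2-TZVP; the move, -1.3 kcal/mol. In its class, 96 steps computed alike, the same change comes to -0.8 kcal/mol in the median and to between -1.8 kcal/mol and -0.5 kcal/mol in eight of ten: this step lies inside that span. The barrier at M06-2X/def2-TZVP with the class's median added came within 1.0 kcal/mol of the barrier at ωB97M-V/def2-TZVP in eight of ten or more of these steps: allow for as much on a next step of the class. For this step the sum is 14.8 kcal/mol and the barrier at ωB97M-V/def2-TZVP 14.3 kcal/mol: 0.5 kcal/mol apart, within the allowance; without the median added the miss is 1.3 kcal/mol; this step is itself among the 96 steps counted.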